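`O=c1o[cH:1][c:5](C(F)(F)F)[cH:8][cH:3]1.CO[C:7]#[CH:6]>>CO[C:7]1=[CH:6][C@@H:1]2OC(=O)[C@H:3]1[CH:8]=[C:5]2C(F)(F)F`

`O=c1o[cH:1][c:5](C(F)(F)F)[cH:8][cH:3]1.O=[N+]([O-])c1ccc([C:7]#[CH:6])cc1>>O=C1O[C@H:1]2[C:5](C(F)(F)F)=[CH:8][C@@H:3]1[C:7](c1ccc([N+](=O)[O-])cc1)=[CH:6]2`

The pair shown is made of two reactions of a single class: each time, from left to right as drawn, a Diels-Alder reaction of a 2-pyrone with an alkyne.

Same in both: the pyrone on the left-hand side, with its trifluoromethyl group on C5. C1 is the ring carbon bonded to the ring oxygen, and C3 is the ring carbon bonded to the carbonyl carbon. Its partner in each case is a terminal alkyne, with the triple bond between C7 and C6 and a hydrogen on C6. The right-hand side of each reaction is one bridged bicyclic lactone, where the two alkyne carbons span the old ring from C3 to C1.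

New on the right: C3-C7 forms and C1-C6 forms. No bond is gone outright. Drawing the pyrone with its double bonds at C5-C1 and C3-C8, C5-C1 drops to a single bond and C3-C8 drops to a single bond, while C8-C5 rises to a double bond. C7-C6 drops to a double bond.

The one changed group is the substituent on C7. The methoxy member has a methoxy group there, bonded through its oxygen. The 4-nitrophenyl member has a 4-nitrophenyl group there, bonded through a ring carbon, with the nitro group para to C7. On the left-hand side, this group sits directly on one end of the triple bond, next to C6. On the right-hand side, it is still on C7, an atom of the new bond C3-C7 and of the double bond C7-C6, and next to C6, an atom of the new bond C1-C6.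

A difference of 1.0 kcal/mol or less is too close to call; above that, the lower reaction energy is the more negative or less positive one; both reaction energies are defined alike: the difference between the separate, relaxed molecules of the two sides, with the left-hand side subtracted; neither the kind of energy nor the medium changes: each number is an electronic reaction energy in the gas phase; the four numbers rest on the structures optimised at B3LYP-D3(BJ)/def2-SVP.

At B3LYP-D3(BJ)/def2-SVP, -49.4 kcal/mol is computed as the reaction energy of the methoxy member, -38.1 kcal/mol as that of the 4-nitrophenyl member; the methoxy member's reaction energy is the lower of the two, by 11.3 kcal/mol.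

The methoxy member has a reaction energy of -51.7 kcal/mol at ωB97M-V/def2-TZVP, the 4-nitrophenyl member one of -40.1 kcal/mol; the methoxy member's reaction energy is the lower of the two, by 11.6 kcal/mol.

On paper, the 4-nitrophenyl member's reaction forwards and the methoxy member's backwards add up to an exchange, whose energy is the 4-nitrophenyl member's reaction energy less the methoxy member's.

The step from B3LYP-D3(BJ)/def2-SVP to ωB97M-V/def2-TZVP changes the reaction energy of the methoxy member by -2.3 kcal/mol and that of the 4-nitrophenyl member by -2.0 kcal/mol; that takes the difference from +11.3 kcal/mol to +11.6 kcal/mol: a change of 0.3 kcal/mol.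

In this class, where 550 pairs of 320 reactions are counted, a pair's difference changes by a median of 0.4 kcal/mol, against 2.0 kcal/mol for a reaction energy alone, both as sizes; in eight pairs out of ten the change is 0.9 kcal/mol or less; of 430 pairs with a lower member at B3LYP-D3(BJ)/def2-SVP, that member is still the lower at ωB97M-V/def2-TZVP in 405, the other one in none, and the call is too close in 25; this pair was itself counted for the class.

Given a further pair from this class, estimate the difference at ωB97M-V/def2-TZVP by the one at B3LYP-D3(BJ)/def2-SVP; eight times out of ten the two lie within 0.9 kcal/mol; of the 430 ranked pairs the ranking survives in 405; for a single reaction energy the median shift is 2.0 kcal/mol: at least twice a difference's 0.4 kcal/mol; the 0.9 kcal/mol reflects how the differences scatter, not how accurate either level is.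

For this pair the rule is off by 0.3 kcal/mol, a miss within the 0.9 kcal/mol that covers eight pairs in ten; the ranking is the same both times: the methoxy member lies lower at B3LYP-D3(BJ)/def2-SVP and at ωB97M-V/def2-TZVP.

How often such an estimate holds was counted on some computed cases of the class; for further cases it may hold less often.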